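`CC(C)(F)[C:3]#[CH:7].C[BH:9]C`

I start with what is drawn. C3 is an alkyne carbon, and next to it sits a carbon bearing a fluorine and two methyl groups. C7 is the other alkyne carbon, the terminal one, and it bears one hydrogen. B9 bears two methyl groups and H9. I write the step down: `CC(C)(F)[C:3]#[CH:7].C[BH:9]C>>CC(C)(F)[C:3](=[CH2:7])[B:9](C)C`.

The step drawn here, read from left to right, is a hydroboration of an alkyne by a free monomeric borane, boron and hydrogen adding to one side over four centres.

I list the drawn changes. C3-B9 forms. C7-H9 forms. B9-H9 breaks. So two bonds form and one breaks. H9 ends on C7, and B9 ends on C3. I fix these before I move on.

Now I take up the forecaster. The forecaster reasoned that the empty orbital on boron would engage the triple bond. The forecaster reasoned that the hydrogen transfer would trail the boron-carbon contact. The forecaster concluded that B9-H9 would change before C7-H9. The forecaster thought the fluorinated group would deplete the triple bond and raise the cost of the boron attack. The forecaster reasoned that a strongly exothermic addition would keep the intrinsic cost in check. The forecaster expected an early transition state for an exothermic step. The forecaster assumed one continuous stage with no hidden intermediate.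

Now I go along the path. I need the terms for that. Barriers are counted from the complex of the two partners; unless something else is named they are given in electronic energy, in the gas phase, at B3LYP-D3(BJ)/def2-SVP. By bond order is meant the Wiberg bond order in the IAO basis, by charge the IAO charge.

Where does the transition state lie? The transition state lies at 33% of the stretch of the path in which the bonds change. In the calculation I keep C3-B9, C7-H9 and B9-H9 in view there. 33% into the stretch of the path in which the bonds change, the electronic energy at B3LYP-D3(BJ)/def2-SVP in the gas phase stands at 6.3 kcal/mol above the complex of the two partners; C3-B9 is 1.98 Å long (bond order 0.39), C7-H9 is 2.02 Å long (0.06), B9-H9 is 1.23 Å long (0.85).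

How high is the climb? The calculation comes to a 6.4 kcal/mol barrier in electronic energy above the complex of the two partners at ωB97M-V/def2-TZVP//B3LYP-D3(BJ)/def2-SVP in the gas phase. The path's own figure is a 6.3 kcal/mol barrier in electronic energy above the complex of the two partners at B3LYP-D3(BJ)/def2-SVP in the gas phase. The blind forecast of 10.0 kcal/mol for the barrier in electronic energy above the complex of the two partners at B3LYP-D3(BJ)/def2-SVP in the gas phase was 3.7 kcal/mol too high.

As to position, the blind forecast that the transition state would be early holds: the three forming and breaking bonds have made 18% of their change in bond order at the transition state, on average: by that measure (under 40% early, over 60% late) it is early; where it lies on the way, in per cent of the stretch, is another measure. I compare the bonds at that point. At the transition state, C3-B9 is further along than C7-H9, and C3-B9 is further along than B9-H9 at the transition state.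

Do the bonds change together or one after the other? The blind forecast that the path would run in one stage holds: along the path the bonds change in one stage. Bond by bond, C3-B9 reaches half of its change at 44% of the stretch of the path in which the bonds change; B9-H9 reaches half of its change at 58% of that stretch; C7-H9 reaches half of its change at 60% of that stretch. For B9-H9 and C7-H9, the blind forecast that B9-H9 would change before C7-H9 along the path stays open: the calculation does not settle it.

I turn to C3-B9, C7-H9 and B9-H9 once more. 99% into the stretch of the path in which the bonds change, the electronic energy at B3LYP-D3(BJ)/def2-SVP in the gas phase stands at 34.4 kcal/mol below the complex of the two partners; C3-B9 is 1.56 Å long (bond order 0.94), C7-H9 is 1.11 Å long (0.92), B9-H9 is 2.16 Å long (0.03).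

At 99% of that stretch the path is not yet at its end: the energy there lies 15.2 kcal/mol above the minimum at the product end of the path. For the whole step, the calculation gives a reaction energy of -49.6 kcal/mol in electronic energy between the minima at the two ends of the path at B3LYP-D3(BJ)/def2-SVP in the gas phase.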